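At the saddle point of this step the reacting atoms form a ring of five atoms, and all five stand labelled in the reaction as drawn: `COC(=O)[CH:7]=[N+:4]=[N-:8].C/[N:9]=[CH:3]/CC(F)(F)F>>COC(=O)[C@H:7]1[N:4]=[N:8][N:9](C)[C@H:3]1CC(F)(F)F`. The step drawn here, read from left to right, is a 1,3-dipolar cycloaddition of a diazo compound to an imine.

Which atoms are they? C7, N4 and N8 belong to the diazo compound, N9 and C3 to the imine. Take the diazo compound on its own: `COC(=O)[CH:7]=[N+:4]=[N-:8]`. C7 bears one hydrogen and the methyl ester group, attached through its carbonyl carbon. C7 is doubly bonded to N4, N4 is doubly bonded to N8, and the chain ends at N8. You will see the formal positive charge on N4 and the formal negative charge on N8. Now the imine: `C/[N:9]=[CH:3]/CC(F)(F)F`. N9 bears a methyl group and is doubly bonded to C3. C3 bears one hydrogen and a methylene group, and that methylene group carries the trifluoromethyl group.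

Which bonds change? Two bonds form: C7-C3 joins the diazo carbon to the imine carbon, and N8-N9 joins the terminal nitrogen of the diazo compound to the imine nitrogen. C7-N4 drops to a single bond, and C3-N9 drops to a single bond. And N4-N8? You find it drawn double on both sides of the arrow.

What is new in the product, `COC(=O)[C@H:7]1[N:4]=[N:8][N:9](C)[C@H:3]1CC(F)(F)F`? A closed ring runs through C7, N4, N8, N9 and C3, and the formal charges are gone. C7 bears the ester group and C3 the side chain with the trifluoromethyl group, each with its one hydrogen, and both are drawn as stereocentres. N9 bears its methyl group and now has three single bonds.

Both barriers count from the separated molecules, at B3LYP-D3(BJ)/def2-SVP in the gas phase, with geometries and harmonic frequencies of that level; in this class two molecules meet at the saddle point. Vibrations keep half a quantum each even at absolute zero: the zero-point energy; its change on the way to the saddle point goes into the barrier. A correction of +1.5 kcal/mol leads from 19.8 kcal/mol in electronic energy to 21.3 kcal/mol with zero-point energy. Over 54 counted reactions of the class: a median of +1.7 kcal/mol, +1.2 kcal/mol to +2.1 kcal/mol for four in five. Adding 1.7 kcal/mol to the electronic barrier of each of these reactions gave the one with zero-point energy to within 0.5 kcal/mol in at least four cases in five: the margin to keep. This reaction's own sum, 21.5 kcal/mol, misses the computed 21.3 kcal/mol by 0.2 kcal/mol: inside the margin.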